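`COC[C:4]1=[CH:5][CH2:7][C:1]1=O`

A: The forecaster thought first of the carbonyl on C1 in `COC[C:4]1=[CH:5][CH2:7][C:1]1=O>>COC[C:4]([CH:5]=[CH2:7])=[C:1]=O`. It reasoned that this group makes the opening feasible at all and should put the barrier below that of a plain cyclobutene.

B: Read the drawing for me before we go on.

A: The reactant has a four-membered ring made of C1, C4, C5 and C7. C1 carries the carbonyl oxygen, C4 carries the methoxymethyl group, and C7 carries two hydrogens. C4-C5 is the ring double bond. From left to right, C1-C7 breaks, C1-C4 rises to a double bond, C5-C7 rises to a double bond and C4-C5 drops to a single bond. As drawn, from left to right, this step is an electrocyclic ring opening of a cyclobutenone to a vinylketene.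

B: What did the forecaster make of the group on C4?

A: The forecaster thought the methoxymethyl group would act as a weakly donating alkyl group. It expected that group to neither speed nor retard the opening much.

B: And the other end of the breaking bond?

A: C7 carries only hydrogens. The forecaster reasoned that this end would get no help beyond what the forming vinyl unit provides.

B: What shape of saddle point did that lead to?

A: The forecaster pictured a structure roughly midway along the coordinate with the double bonds partly migrated. It expected a central transition state. It also expected C1-C7 to be stretched beyond a single bond yet short of full separation.

B: And the height of the climb?

A: The forecaster thought the release of the four-membered ring would drive the step. It judged the opening thermally accessible and drew its barrier from that judgement.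

B: Then to the calculation. Is there a genuine saddle point between the two ends?

A: The optimised structure has a single imaginary frequency of 682i cm-1. The path has a single stage.

B: How far does the breaking bond stretch?

A: It runs from C1-C7 at 1.56 Å at the reactant end of the path to C1-C7 at 2.09 Å at the transition state. The forecast of 2.15 Å for C1-C7 is 0.06 Å longer than the calculated value and counts as a hit.

B: How far have the other bonds come?

A: Bond orders are Wiberg bond orders in the IAO basis and charges are IAO charges, at B3LYP-D3(BJ)/def2-SVP. The saddle point carries C1-C7 with a bond order of 0.46 at the transition state, C1-C4 with a bond order of 1.29 and C5-C7 with a bond order of 1.36. Alongside them stands C4-C5 with a bond order of 1.42. C1-C7 stands at 54% of its change in bond order.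

B: What does that make of the overall look of the saddle point?

A: Concerning its position on the path, the blind forecast that the transition state would be central holds: the transition state is central.

B: Where does the charge sit at the two ends of the breaking bond?

A: The calculation puts a charge of 0.38 e on C1 at the reactant end of the path and a charge of -0.30 e on C7. The saddle point carries a charge of 0.38 e on C1 at the transition state and a charge of -0.37 e on C7.

B: Energies next. On what footing are they counted?

A: Energies are given in free energy (harmonic, 1 atm) at ωB97M-V/def2-TZVP//B3LYP-D3(BJ)/def2-SVP in the gas phase, unless something else is named, and a barrier is counted from the minimum at the reactant end of the path.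

B: How do the two ends of the step compare?

A: The step comes with a -2.4 kcal/mol reaction energy in free energy (harmonic, 1 atm) between the minima at the two ends of the path at ωB97M-V/def2-TZVP//B3LYP-D3(BJ)/def2-SVP in the gas phase.

B: Does a continuum medium move the climb?

A: Going from the gas phase to a conductor-like polarizable continuum model of acetonitrile at B3LYP-D3(BJ)/def2-SVP, in electronic energy, moves the barrier, counted from the reactant at its lowest located minimum, by 0.8 kcal/mol, which counts as about the same. Going from the gas phase to the SMD (solvation model based on density) continuum model of acetonitrile at B3LYP-D3(BJ)/def2-SVP, in electronic energy, raises the barrier, counted from the reactant at its lowest located minimum, by 1.7 kcal/mol.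

B: And the other medium?

A: Going from the gas phase to a conductor-like polarizable continuum model of toluene at B3LYP-D3(BJ)/def2-SVP, in electronic energy, moves the barrier, counted from the reactant at its lowest located minimum, by 0.4 kcal/mol, which counts as about the same. Going from the gas phase to the SMD (solvation model based on density) continuum model of toluene at B3LYP-D3(BJ)/def2-SVP, in electronic energy, raises the barrier, counted from the reactant at its lowest located minimum, by 1.7 kcal/mol.

B: That leaves the barrier itself, level by level.

A: The barrier in free energy (harmonic, 1 atm) above the minimum at the reactant end of the path in the gas phase, always with the saddle point and the minima on both sides as optimised at B3LYP-D3(BJ)/def2-SVP, comes to 23.6 kcal/mol at B3LYP-D3(BJ)/def2-SVP, 24.7 kcal/mol at B3LYP/6-31G(d), 24.1 kcal/mol at B3LYP-D3(BJ)/6-31G(d), 27.4 kcal/mol at ωB97X-D/6-311+G(d,p) and 26.4 kcal/mol at ωB97M-V/def2-TZVP. The blind forecast of 30.0 kcal/mol for the barrier in free energy (harmonic, 1 atm) above the minimum at the reactant end of the path at ωB97M-V/def2-TZVP//B3LYP-D3(BJ)/def2-SVP in the gas phase lies 3.6 kcal/mol over the calculated value.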